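Question: how high is the barrier of the step `O=[N+]([O-])c1cccc([C@:4]2(C(F)(F)F)[CH2:1][C:7](=O)[O:5]2)c1>>O=[C:7]=[CH2:1].O=[N+]([O-])c1cccc([C:4](C(F)(F)F)=[O:5])c1`, and what does its transition state look like?

The forecaster could see the structures, the bonds that change, the level and the medium; it could see no number of the calculation. The reactant `O=[C:7]1[CH2:1][C@:4](c2cccc([N+](=O)[O-])c2)(C(F)(F)F)[O:5]1` is a four-membered ring made of C1, C4, O5 and C7. C1 is a methylene carbon. C4 bears the trifluoromethyl group and a phenyl ring with a nitro group in the meta position. C7 is the carbonyl carbon of the ring, and O5 is the ring oxygen that joins it to C4. Two bonds break, C1-C4 and O5-C7. C1-C7 rises to a double bond, and so does C4-O5. The products are `[CH2:1]=[C:7]=O`, which holds C1 and C7, and `[O:5]=[C:4](c1cccc([N+](=O)[O-])c1)C(F)(F)F`, which holds C4 and O5.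

The step drawn here, read from left to right, is a [2+2] cycloreversion of a beta-lactone to a ketene and a carbonyl compound.

From these structures the forecaster reasoned that the trifluoromethyl group would penalise positive charge at C4. It reasoned that the nitrophenyl ring would further withdraw electron density. The forecaster expected both effects to raise the barrier above that of electron-rich beta-lactones. It thought that the formation of a stable trifluoromethyl ketone would supply a pull in the forward direction. From this balance the forecaster inferred a definite figure for the barrier. For the ring bonds the forecaster pictured O5-C7 stretched at the transition state. It reasoned that the penalty on charge at C4 would leave C1-C4 stretched as well. The forecaster judged that the transition state would lie central on the path.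

The calculation comes next, and energy is the first thing to ask about. What follows is free energy (low modes after Grimme, 1 M) at B3LYP-D3(BJ)/def2-TZVP on geometries from B3LYP-D3(BJ)/def2-SVP in the gas phase wherever nothing else is named, with each barrier counted from the minimum at the reactant end of the path. The path has a single stage. The step as a whole carries a 14.7 kcal/mol reaction energy in free energy (low modes after Grimme, 1 M) between the minima at the two ends of the path at B3LYP-D3(BJ)/def2-TZVP//B3LYP-D3(BJ)/def2-SVP in the gas phase. For the climb itself the calculation finds a barrier in free energy (low modes after Grimme, 1 M) above the minimum at the reactant end of the path at B3LYP-D3(BJ)/def2-TZVP//B3LYP-D3(BJ)/def2-SVP in the gas phase that comes to 46.8 kcal/mol. The blind forecast of 41.0 kcal/mol for the barrier in free energy (low modes after Grimme, 1 M) above the minimum at the reactant end of the path at B3LYP-D3(BJ)/def2-TZVP//B3LYP-D3(BJ)/def2-SVP in the gas phase lies 5.8 kcal/mol under the calculated value.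

What remains is the geometry and the electron distribution of the saddle point. The bond orders are of Wiberg's kind, in the IAO basis and the charges are IAO charges, at B3LYP-D3(BJ)/def2-SVP. For the bond between the methylene carbon and the substituted carbon, the optimised structures have C1-C4 at 1.54 Å at the reactant end of the path and C1-C4 at 2.12 Å at the transition state. The forecast of 2.20 Å for C1-C4 is 0.08 Å longer than the calculated value and counts as a hit. The ring bond between the oxygen and the carbonyl carbon comes with O5-C7 at 1.38 Å at the reactant end of the path and O5-C7 at 1.92 Å at the transition state. The forecast of 2.00 Å for O5-C7 is 0.08 Å longer than the calculated value and counts as a hit.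

Bond orders say how much of each bond is present at the saddle point. Of the two breaking bonds the calculation reports a C1-C4 bond order of 0.40 and an O5-C7 bond order of 0.34. The remaining two ring bonds stand at a C1-C7 bond order of 1.33 and a C4-O5 bond order of 1.34.

The charges on the four ring atoms are best read in pairs, each atom in the reactant beside the same atom at the saddle point. The methylene carbon appears as C1 with a charge of -0.33 e at the reactant end of the path and C1 with a charge of -0.43 e at the transition state. The substituted carbon appears as C4 with a charge of 0.18 e at the reactant end of the path and C4 with a charge of 0.29 e at the transition state. The ring oxygen shows O5 with a charge of -0.37 e at the reactant end of the path and O5 with a charge of -0.48 e at the transition state. The carbonyl carbon shows C7 with a charge of 0.54 e at the reactant end of the path and C7 with a charge of 0.50 e at the transition state.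

The remaining question is where the saddle point lies along the path. C1-C4 has covered 60% of the way to its product bond order, and O5-C7 has covered 67% of the way to its product bond order. The two breaking bonds have made 63% of their change in bond order on average, with a synchronicity of 0.94 at the transition state. The blind forecast that the transition state would be central does not hold: the transition state is late. For steps of this kind the more reliable ωB97M-V/def2-TZVP puts the barrier about 9 kcal/mol higher than B3LYP-D3(BJ)/def2-TZVP does. On the same geometries ωB97M-V/def2-TZVP puts this step's reaction energy about 8 kcal/mol higher than B3LYP-D3(BJ)/def2-TZVP does, which would make it about +23 kcal/mol in free energy.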